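Notes to self on `N/[C:4](O)=[C:5](\N)C[C:3](=O)[OH:8]>>N[C:4](O)([OH:8])[C:5]1(N)C[C:3]1=O`. Start with what sits where in the reactant `N/[C:4](O)=[C:5](\N)C[C:3](=O)[OH:8]`. C4 and C5 are joined by a double bond. C4 carries an amino group and a hydroxyl group; C5 carries an amino group and a methylene group. That methylene links C5 to C3, the carbon of a carboxylic acid, and O8 is the hydroxyl oxygen on C3.

Now the product `N[C:4](O)([OH:8])[C:5]1(N)C[C:3]1=O`. C3-C5 forms, so C5, the methylene carbon and C3 make a three-membered ring, with C3 keeping its carbonyl oxygen. C3-O8 breaks and C4-O8 forms: the hydroxyl group leaves the acid carbon and ends up on C4, which then holds one amino group and two hydroxyl groups. C4-C5 drops to a single bond. At the saddle point the reacting atoms C3, C5, C4 and O8 form a ring of four atoms.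

The saddle point and the minima on both sides of it were optimised at B3LYP-D3(BJ)/def2-SVP; the other levels are single points on those geometries. Questions to keep open: how high is the barrier at the level of the geometries, what do the other two levels give, and how much does the number move between them?

Convention for the energies: what follows is electronic energy at B3LYP-D3(BJ)/def2-SVP in the gas phase wherever nothing else is named, with each barrier counted from the minimum at the reactant end of the path.

Barriers, level by level: on the geometries optimised at B3LYP-D3(BJ)/def2-SVP, the saddle point's and those of the minima on both sides, the barrier in electronic energy above the minimum at the reactant end of the path in the gas phase comes to 74.8 kcal/mol at B3LYP-D3(BJ)/def2-SVP, 75.1 kcal/mol at B3LYP/def2-SVP and 76.7 kcal/mol at M06-2X/def2-TZVP.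

Reaction energies next. At the level of the geometries the calculation gives a 38.8 kcal/mol reaction energy in electronic energy between the minima at the two ends of the path at B3LYP-D3(BJ)/def2-SVP in the gas phase. With the dispersion term left out it gives a 38.9 kcal/mol reaction energy in electronic energy between the minima at the two ends of the path at B3LYP/def2-SVP//B3LYP-D3(BJ)/def2-SVP in the gas phase. The third level gives a 35.3 kcal/mol reaction energy in electronic energy between the minima at the two ends of the path at M06-2X/def2-TZVP//B3LYP-D3(BJ)/def2-SVP in the gas phase.

Now the shifts of the barrier. On the dispersion term: at B3LYP-D3(BJ)/def2-SVP, in electronic energy, the D3(BJ) dispersion term moves the barrier, counted from the minimum at the reactant end of the path, by 0.2 kcal/mol, which counts as about the same. On the third level: set against B3LYP-D3(BJ)/def2-SVP, M06-2X/def2-TZVP//B3LYP-D3(BJ)/def2-SVP raises the barrier, counted from the minimum at the reactant end of the path, by 1.9 kcal/mol, both in electronic energy in the gas phase.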